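Bonds to make and break, straight off `Br[C:1]#[CH:4].C[S:3][OH:7]>>C[S@@:3]([C:1](Br)=[CH2:4])=[O:7]`: O7-H7 breaks, C4-H7 forms at the alkyne carbon that already carries a hydrogen, and C1-S3 forms at the alkyne carbon that carries the bromine. Note to self on who is who. One reactant is bromoethyne, a two-carbon alkyne with C1 and C4 joined by the triple bond; C1 has the bromine as its only substituent, and C4 has a single hydrogen. The other reactant is methanesulfenic acid, where S3 sits between a methyl group and O7, and O7 holds H7 as its one hydrogen. Nothing else sits on or next to the reacting atoms in either molecule. New in the product, a vinyl sulfoxide: C4-C1 is a double bond, C4 is a methylene end with two hydrogens, C1 bears bromine and S3, and O7 is doubly bonded to S3.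

The numbers of 38 reactions of our own computing, each, as drawn, a syn addition of a sulfenic acid to an alkyne over five centres, giving the vinyl sulfoxide, stand together on a card (a summary in numbers, counted over reactions of one class) of this reaction's class; they all pair ethyne or a terminal alkyne with methanesulfenic acid or another sulfenic acid; each holds 5 to 9 non-hydrogen atoms in all. From member to member of the card the group on the triple bond and the group on the sulfur of a sulfenic acid change. Measured from the separated molecules, every barrier here is an electronic energy at ωB97M-V/def2-TZVP//B3LYP-D3(BJ)/def2-SVP in the gas phase. Half of the card's barriers lie under 13.2 kcal/mol, half over it; the middle eight tenths reach from 8.6 kcal/mol to 15.7 kcal/mol. With each member left out in turn, the median of the others misses its barrier by 1.9 kcal/mol on the mean and comes within two kcal/mol for 61% of them. Estimated from the other members alone, this reaction's barrier is 13.2 kcal/mol. The barrier that the calculation finds for this reaction is 10.1 kcal/mol. Against the card's middle eight tenths this barrier lies inside the span. The estimate is 3.1 kcal/mol too high; this miss is larger than the card's mean error, 1.9 kcal/mol. At the saddle point, C4-H7: between 1.43 Å and 1.59 Å in eight of ten of the card's reactions, 1.45 Å by the card's estimate, 1.62 Å in the calculation; C1-S3: between 2.32 Å and 2.42 Å in eight of ten of the card's reactions, 2.38 Å by the card's estimate, 2.37 Å in the calculation; O7-H7: between 1.08 Å and 1.17 Å in eight of ten of the card's reactions, 1.16 Å by the card's estimate, 1.07 Å in the calculation.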